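Which bonds change in the step `C[C:3](C)([O:8]N)[C:5](O)=[O:2]>>C[C:3]1(C)[O:2][C@:5]1(O)[O:8]N`, and how high is its barrier? The reactant `C[C:3](C)([O:8]N)[C:5](=[O:2])O` is a carboxylic acid whose carboxyl carbon C5 bears a hydroxyl group and the double-bonded O2 and is joined to C3. C3 has no hydrogen: it bears two methyl groups, C5 and O8. O8 carries an amino group, bound through nitrogen. Two carbon-oxygen bonds form, a carbon-oxygen bond breaks and a carbon-oxygen double bond becomes a single bond: this step and the other members of its class, steps that start from one molecule, taken from two public data sets and computed anew, share this pattern of bonds. Of a structure only the changing bonds, and which of them have an atom in common, decide on membership; 10 non-hydrogen atoms is the largest member's size. Four atoms carry the change: C3, C5, O2 and O8. C3-O8 breaks and C5-O8 forms, leaving O8 and its amino group on C5. In the same step C3-O2 forms and C5-O2 drops to a single bond. At the saddle point C3, O8, C5 and O2 stand in a ring of four atoms. The product `C[C:3]1(C)[O:2][C@:5]1(O)[O:8]N` is an epoxide: new in it is a three-membered ring of C3, O2 and C5. C5 now bears O8 and the hydroxyl group besides its two ring bonds, and it is drawn as a stereocentre, while C3 bears the two methyl groups besides its ring bonds. Measured from the minimum at the reactant end of the path, the two barriers share one level, B3LYP-D3(BJ)/def2-SVP in the gas phase, which also gave geometries and harmonic frequencies; in this class one molecule passes through the saddle point. To the electronic barrier is added the change in zero-point energy, the energy that a molecule's vibrations keep even at absolute zero. -3.2 kcal/mol: that is the correction of this step, whose barrier is 66.5 kcal/mol in electronic energy and 63.3 kcal/mol with zero-point energy. Four in five of 65 counted steps of the class show a correction from -3.2 kcal/mol to -1.1 kcal/mol, median -1.8 kcal/mol; this step's correction lies at the lower end of that range. To estimate a further step of this class, take 1.8 kcal/mol off its electronic barrier and expect to be within 1.4 kcal/mol, as for at least four in five counted steps. Applied here the rule yields 64.7 kcal/mol, the calculation 63.3 kcal/mol; that leaves 1.4 kcal/mol, which is inside the margin.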